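Look at the bonds to be made and broken in `C[S@:4](=[O:3])[C:5](C)(C)[CH2:2]C1CCC1>>C[S:4][OH:3].C[C:5](C)=[CH:2]C1CCC1`: H2-O3 forms, while H2-C2 and C5-S4 break. As drawn, from left to right, this step is a sulfoxide syn elimination. What are you starting from? The reactant, `C[S@:4](=[O:3])[C:5](C)(C)[CH2:2]C1CCC1`, is one molecule, a sulfoxide drawn with a defined configuration at S4. That sulfur carries a methyl group, the oxygen O3 by a double bond, and the carbon C5. And what sits on C5? Two methyl groups, with C2 as its fourth neighbour, and no hydrogen at all. Now look at C2: it is a methylene carbon, bearing H2, a second hydrogen and a cyclobutyl group, a ring of four carbons. What do you get from all this? Two molecules. One is the sulfenic acid `C[S:4][OH:3]`, in which O3 bears the former H2, O3-S4 has dropped to a single bond and S4 has lost C5. The other is the alkene `C[C:5](C)=[CH:2]C1CCC1`: C2-C5 rises to a double bond, C5 now bears just its two methyl groups besides, and C2 bears the cyclobutyl group and one hydrogen. Both barriers are electronic energies in the gas phase, counted from the reactant at its lowest located minimum, on geometries from B3LYP-D3(BJ)/def2-SVP. The barrier of this step: 21.1 kcal/mol at B3LYP/def2-SVP; 22.6 kcal/mol at B3LYP-D3(BJ)/def2-SVP; the move, +1.5 kcal/mol. In its class the 121 steps computed alike have a median move of +1.0 kcal/mol; between +0.1 kcal/mol and +2.1 kcal/mol fall eight of ten moves: this step lies inside that span. The steps scatter around the class's median move, +1.0 kcal/mol, by more than its size, so mind the allowance first; for a next step computed alike, put the B3LYP-D3(BJ)/def2-SVP barrier at the B3LYP/def2-SVP barrier plus the class's median, allowance 1.1 kcal/mol: no fewer than eight of ten counted steps lay within the allowance. Left as they are, this step's two barriers are 1.5 kcal/mol apart; the median puts the sum at 22.1 kcal/mol, a distance of 0.5 kcal/mol: within the allowance. This step does not belong to the 121 steps counted. This step's barrier is better taken from ωB97M-V/def2-TZVP, which on the same geometries gives 34.7 kcal/mol.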